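Two molecules start both paths: the azide `CS(=O)(=O)[N:8]=[N+:6]=[N-:9]` and the alkene `C[C:4](CC#N)=[CH2:2]`. In the azide, N8 carries the methanesulfonyl group, N6 stands in the middle of the chain and N9 is the terminal nitrogen. In the alkene, C4 carries a methyl group and a cyanomethyl group, and C2 is the methylene end. Each end of the azide chain must bond to one end of the alkene, and there are two ways of pairing them.

The substituted carbon at substituted nitrogen path joins like to like: N8-C4 forms and N9-C2 forms, as drawn in `CS(=O)(=O)[N:8]=[N+:6]=[N-:9].C[C:4](CC#N)=[CH2:2]>>CS(=O)(=O)[N:8]1[N:6]=[N:9][CH2:2][C@@:4]1(C)CC#N`. The substituted carbon at terminal nitrogen path crosses the pairing: N8-C2 forms and N9-C4 forms, as drawn in `CS(=O)(=O)[N:8]=[N+:6]=[N-:9].C[C:4](CC#N)=[CH2:2]>>CS(=O)(=O)[N:8]1[N:6]=[N:9][C@:4](C)(CC#N)[CH2:2]1`. Each product holds a ring of five atoms: N8, N6, N9, C2 and C4. On either path, N8-N6 drops to a single bond and C4-C2 drops to a single bond.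

This leaves three questions open. How far have the new bonds come at each transition state? What barrier does each path have? And what sets the two transition states apart?

Bond changes and charges come into play now, and bond orders are Wiberg bond orders in the IAO basis and charges are IAO charges, at B3LYP-D3(BJ)/def2-SVP. Take the pairing of N8 with C4 and N9 with C2: here the two forming bonds have made 33% of their change in bond order on average at the transition state of the substituted carbon at substituted nitrogen path. Now the crossed pairing, N8 reaching C2 and N9 reaching C4: here the two forming bonds have made 33% of their change in bond order on average at the transition state of the substituted carbon at terminal nitrogen path. As for the place of these saddle points on the way from the starting molecules to the ring, the transition state is early in both paths.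

How high are the barriers? For the energies, what follows is electronic energy at ωB97M-V/def2-TZVP on geometries from B3LYP-D3(BJ)/def2-SVP in the gas phase, with each barrier counted from the separated molecules, wherever nothing else is named. The calculation finds that the barrier in electronic energy above the separated molecules at ωB97M-V/def2-TZVP//B3LYP-D3(BJ)/def2-SVP in the gas phase on the substituted carbon at terminal nitrogen path, 19.3 kcal/mol, and that on the substituted carbon at substituted nitrogen path, 18.9 kcal/mol, are about the same.

Can one path be named on these figures? Set side by side, the barrier in electronic energy above the separated molecules at ωB97M-V/def2-TZVP//B3LYP-D3(BJ)/def2-SVP in the gas phase of the substituted carbon at substituted nitrogen path and that of the substituted carbon at terminal nitrogen path lie 0.4 kcal/mol apart, which counts as about the same. The substituted carbon at substituted nitrogen path and the substituted carbon at terminal nitrogen path lie too close to name a winner.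

What of the two ring products? Here the reaction energy in electronic energy between the separate, relaxed molecules of the two sides at ωB97M-V/def2-TZVP//B3LYP-D3(BJ)/def2-SVP in the gas phase on the substituted carbon at terminal nitrogen path, -30.7 kcal/mol, and that on the substituted carbon at substituted nitrogen path, -30.7 kcal/mol, are about the same.

That leaves the transition states themselves. How evenly do the two forming bonds share their progress? The synchronicity at the transition state of the substituted carbon at terminal nitrogen path, 0.99, is larger than that at the transition state of the substituted carbon at substituted nitrogen path, 0.83.

How is charge spread over the ends of the azide chain? At the nitrogen with the methanesulfonyl group, the charge on N8 at the transition state of the substituted carbon at substituted nitrogen path, -0.50 e, is more negative than that at the transition state of the substituted carbon at terminal nitrogen path, -0.44 e. At the terminal nitrogen, the charge on N9 at the transition state of the substituted carbon at terminal nitrogen path, -0.16 e, is more negative than that at the transition state of the substituted carbon at substituted nitrogen path, -0.10 e.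

And the alkene carbons? In the pairing of N8 with C4, the alkene shows C4 with a charge of 0.10 e at the transition state of the substituted carbon at substituted nitrogen path and C2 with a charge of -0.29 e. In the pairing of N8 with C2, it shows C4 with a charge of 0.02 e at the transition state of the substituted carbon at terminal nitrogen path and C2 with a charge of -0.24 e.

The method behind the geometries yields barriers of its own. The like-to-like pairing has a barrier of 10.5 kcal/mol in electronic energy above the separated molecules at B3LYP-D3(BJ)/def2-SVP in the gas phase on the substituted carbon at substituted nitrogen path. The crossed pairing has a barrier of 11.5 kcal/mol in electronic energy above the separated molecules at B3LYP-D3(BJ)/def2-SVP in the gas phase on the substituted carbon at terminal nitrogen path.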